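Which bonds have to be made and broken when `C[C:5]#[N+:9][N-:6][C:3](c1cccc(C(F)(F)F)c1)=[O:4]>>C[c:5]1[n:9][n:6][c:3](-c2cccc(C(F)(F)F)c2)[o:4]1` is read from left to right?

The step drawn here, read from left to right, is a ring closure of an N-acyl nitrile imine to a 1,3,4-oxadiazole.

The one bond to make is C5-O4, and the drawing marks no bond as broken outright; the remaining changes are changes of bond order between atoms that stay joined. Take the left side. It is a single open-chain molecule. C5 carries a methyl group and is joined to N9 by a triple bond. N9 bears a formal positive charge, and the nitrogen next to it, N6, bears a formal negative charge. C3 is the carbonyl carbon, joined to O4 by a double bond, and it carries a phenyl ring with a trifluoromethyl group in the meta position.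

The right side is also a single molecule, neutral in every atom as drawn, and it contains a five-membered ring. To reach it, the carbonyl oxygen O4 bonds to C5, and C5-O4 is the new bond that closes the ring. C3-O4 drops to a single bond. N6-C3, a single bond on the left, rises to a double bond in a Kekulé drawing of the product. In that same drawing, C5-N9 is a double bond where the left side has a triple bond. The formal charges on N9 and N6 are gone on the right.

The level is B3LYP-D3(BJ)/def2-SVP in the gas phase, for geometries and harmonic frequencies too; in this class one molecule becomes another; for both reaction energies the reactant side's energy is taken off the product side's: a difference between the reactant and the product, each at its lowest located minimum; 298.15 K, every species an ideal gas at 1 atm. This step has an electronic reaction energy of -31.0 kcal/mol; in free energy it stands at -27.6 kcal/mol: a correction of +3.4 kcal/mol. Of this correction +0.7 kcal/mol is zero-point energy and thermal enthalpy and +2.7 kcal/mol the entropy term. Over all 14,077 computed steps in which one molecule becomes another, whatever their class, none larger than 26 non-hydrogen atoms, around a median of 0.0 kcal/mol, four in five of the corrections lie from -1.7 kcal/mol to +2.8 kcal/mol; a step of an unknown class can go by its electronic reaction energy alone, give or take 2.8 kcal/mol. +3.7 kcal/mol is the median correction of 134 counted steps of this one class; four in five of them lie from +3.3 kcal/mol to +4.4 kcal/mol; this step's own correction lies inside that range. On a further step of the class the estimate of the reaction energy in free energy is its electronic reaction energy plus 3.7 kcal/mol, give or take 0.7 kcal/mol (how far that range reaches from its median); a margin here is on the correction alone, not on the reaction energy's own accuracy. Here the rule by the count of molecules leaves -31.0 kcal/mol as it stands, and the calculation gives -27.6 kcal/mol: a gap of 3.4 kcal/mol, outside that rule's margin of 2.8 kcal/mol. The class's rule, worked likewise: -31.0 kcal/mol plus 3.7 kcal/mol gives -27.3 kcal/mol, 0.3 kcal/mol from the computed -27.6 kcal/mol, inside the class's margin of 0.7 kcal/mol; of the two the class's rule lands nearer. With the geometries unchanged, a better level, ωB97M-V/def2-TZVP, gives this step an electronic reaction energy of -39.2 kcal/mol.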